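`C=CC[N:9]=[N+:2]=[N-:5].C/[CH:8]=[CH:4]\[N+](=O)[O-]`

Take the ring first, and take nothing in it on trust: five reacting atoms, N9, N2 and N5 of the azide `C=CCN=[N+]=[N-]` and C8 and C4 of the alkene `C/C=C\[N+](=O)[O-]`, make it up. Written out with its labels, the reaction runs `C=CC[N:9]=[N+:2]=[N-:5].C/[CH:8]=[CH:4]\[N+](=O)[O-]>>C=CC[N:9]1[N:2]=[N:5][C@@H:8](C)[C@H:4]1[N+](=O)[O-]`.

As drawn, from left to right, this step is a 1,3-dipolar cycloaddition of an azide to an alkene.

Check the drawing atom by atom. The azide is a chain of three nitrogens, N9, N2 and N5, and N9 carries the allyl group. The alkene has its double bond between C4 and C8; C4 carries the nitro group and C8 the methyl group. On the product side N9 is joined to C4 and N5 to C8, so the three nitrogens and the two carbons close into one ring of five atoms. Two bonds form: N9-C4 and N5-C8. C4-C8 drops to a single bond, and so does N9-N2. The double bond of the allyl group appears alike on both sides, and each ring carbon keeps its substituent.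

A drawing, though, is only an account of bonds: it carries no distance and no energy. Those have to come from the calculation, and its terms have to be fixed. The level here is B3LYP-D3(BJ)/def2-SVP in the gas phase and the kind of energy electronic energy, save where another is named; a barrier is measured from the complex of the two partners. The bond orders are of Wiberg's kind, in the IAO basis.

How far apart are N9 and C4, and N5 and C8, at a point near the start of the stretch in which the bonds change? Once 3% of the stretch of the path in which the bonds change lies behind, the electronic energy at B3LYP-D3(BJ)/def2-SVP in the gas phase has come to 8.6 kcal/mol above the complex of the two partners; N9-C4 measures 2.51 Å (bond order 0.05), N5-C8 measures 2.57 Å (0.06).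

Where, then, does the transition state lie on that stretch? The transition state lies at 47% of the stretch of the path in which the bonds change.

How high is that saddle point? The calculation gives a barrier of 19.9 kcal/mol above the complex of the two partners, in electronic energy at B3LYP-D3(BJ)/def2-SVP in the gas phase. Beside it stands a barrier of 24.0 kcal/mol above the complex of the two partners, in electronic energy at ωB97M-V/def2-TZVP//B3LYP-D3(BJ)/def2-SVP in the gas phase.

And how far have the forming bonds come at the transition state? At the transition state the two forming bonds stand, on average, at 38% of their change in bond order; under 40% counts as early and over 60% as late, so it is early; the per cent of the stretch measures something else, the place on the way. The path has a single stage.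

At the next point to check, what do N9-C4 and N5-C8 measure? Once 51% of the stretch of the path in which the bonds change lies behind, the electronic energy at B3LYP-D3(BJ)/def2-SVP in the gas phase has come to 19.7 kcal/mol above the complex of the two partners; N9-C4 measures 2.07 Å (bond order 0.39), N5-C8 measures 2.00 Å (0.48). From the point at 51% of that stretch the energy has 41.3 kcal/mol yet to fall to the minimum at the product end of the path. The step has a reaction energy between the minima at the two ends of the path, in electronic energy at B3LYP-D3(BJ)/def2-SVP in the gas phase that comes to -21.6 kcal/mol.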